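What has to happen to the bonds in `COc1ccccc1[C:5](=[O:3])[Si:4](C)(C)C>>COc1ccccc1[C:5][O:3][Si:4](C)(C)C`?

Si4-O3 has to be made and Si4-C5 has to be broken. The step drawn here, read from left to right, is a 1,2-shift of silicon from carbon to oxygen in an acylsilane. Take the left side. The reactant is an acylsilane in which C5 is a carbonyl carbon with three neighbours: O3 by a double bond, Si4 by a single bond, and a carbon of a six-membered benzene ring by a single bond. The ring carbon next to that one carries a methoxy group. Its oxygen, bonded to the ring and to a methyl carbon, is a different atom from O3. Si4 carries three methyl groups besides C5, and O3 has no other partner. Now the right side. The product is a neutral carbene: C5 has two neighbours, the ring carbon and O3, and it bears no hydrogen. O3 bridges C5 and Si4, with a single bond to each. Si4 has passed from C5 to O3, and its four single bonds are now the three to its methyl groups and the one to O3. C5-O3 drops to a single bond as drawn. No atom enters or leaves between the two sides, which are isomers, and neither side carries a formal charge.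

All energies are electronic energies in the gas phase; by reaction energy is meant the difference between the reactant and the product, each at its lowest located minimum; both levels are run on one set of geometries, from B3LYP-D3(BJ)/def2-SVP. At B3LYP/def2-SVP this step's reaction energy is 26.7 kcal/mol; at B3LYP-D3(BJ)/def2-SVP it is 30.0 kcal/mol; the shift is +3.3 kcal/mol. For this class (105 counted steps), the median shift is +1.8 kcal/mol and eight of ten fall between +0.9 kcal/mol and +2.8 kcal/mol; among those counted, this step lies over that span. For a further step of this class, add 1.8 kcal/mol to its reaction energy at B3LYP/def2-SVP to estimate the one at B3LYP-D3(BJ)/def2-SVP, usually to within 1.0 kcal/mol (how far that span reaches from its median); that margin is on the change of level alone. For this step the rule yields 26.7 kcal/mol plus 1.8 kcal/mol, that is 28.5 kcal/mol; the calculation at B3LYP-D3(BJ)/def2-SVP has 30.0 kcal/mol; the two values lie 1.5 kcal/mol apart, outside the margin.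

How often such an estimate holds was counted on some computed cases of the class; for further cases it may hold less often.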